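How far along its path does the saddle point lie when this ring gives off carbon dioxide, and does this step go with its class?

Good question, and the place to begin is the drawing, with the groups on and next to the reacting atoms: `CCC[c:4]1[n:8][n:6](C)[c:9](=O)[o:3]1>>CCC[C:4]#[N+:8][N-:6]C.O=[C:9]=[O:3]`. Start at C4. It carries a propyl group, an open chain of three carbons, and it has two ring neighbours, N8 and O3. Next to it, N8 carries no group at all; its only neighbours are C4 and N6. N6 carries a methyl group and sits between N8 and C9. C9 carries an oxygen outside the ring as a carbonyl group, and its ring neighbours are N6 and O3. O3 carries nothing beyond its two ring bonds, to C9 and C4. Walk round these atoms, C4, N8, N6, C9, O3, and you have counted a five-membered ring; its plain structure is `CCCc1nn(C)c(=O)o1`.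

On the right of the arrow stand two molecules, `CCC[C:4]#[N+:8][N-:6]C` and `O=[C:9]=[O:3]`. The propyl group stays on C4 and the methyl group stays on N6. C9 leaves with both of its oxygens, O3 and the carbonyl oxygen.

As drawn, from left to right, this step is a loss of carbon dioxide from a 1,3,4-oxadiazol-2(3H)-one to a nitrile imine.

Now read the bonds. Two ring bonds break, C4-O3 and N6-C9, and no new bond forms between atoms that were apart. Cutting those two splits the ring into two parts: a chain of C4, N8 and N6, and a small unit of C9 with its two oxygens. One molecule goes to two. In the small molecule, C9-O3 rises to a double bond, so C9 ends with two double bonds, one to each oxygen. In the chain, C4-N8 is drawn as a triple bond. N8 bears a formal positive charge in the product and N6 a formal negative charge, while the reactant as drawn bears no formal charge. N8-N6 joins those two charged atoms, the same pair that stand side by side in the ring. The two breaking bonds, C4-O3 and N6-C9, are the ones to watch along the path.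

At B3LYP-D3(BJ)/def2-SVP in the gas phase: electronic energies, counted from the minimum at the reactant end of the path; a bond's progress is the share made of its change in Wiberg bond order between the path's two ends. The step has a barrier of 53.3 kcal/mol and a reaction energy of +42.8 kcal/mol. The saddle point has C4-O3 at 2.50 Å (bond order 0.11) and N6-C9 at 1.64 Å (bond order 0.65). The 89 steps of its class, computed alike, have a median of 70% for how far the two breaking bonds have come at the saddle point, and eight of ten lie between 68% and 70%; here it is 68% on the mean: this step lies at the lower edge of that span, within a point of its end. Halved at the median of their reaction energies, +38.3 kcal/mol, these steps show a median of 70% at the saddle points of the less uphill half and of 69% in the other half: within a point of each other: in this class the two halves do not part; this step is of the more uphill half. Beside two other classes computed alike, from the most downhill on, each with its median reaction energy and the median of how far the bonds have come at its saddle points: 259 steps of the kind a 1,3-dipolar cycloaddition of an azomethine ylide to an alkene: -43.0 kcal/mol, 27%; 126 steps of the kind a Chapman rearrangement: -18.7 kcal/mol, 46%; this step's own class, 89 steps: +38.3 kcal/mol, 70%. Over the steps of this step's class the bond in C4-O3's place is the further along at the saddle point in 99 of every 100, the one in N6-C9's place in 0; in 1 the two are level or no call can be made; in this step C4-O3 is the further along. Within 2 points of the median of this step's class: there lie eight of ten or more of its steps, and so much a next step of the class has to allow for.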